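In `C[C:7](C)=[CH:8]CC#N.C[C:10](=[O:5])[O:2][OH:1]>>C[C:7]1(C)[C@@H:8](CC#N)[O:1]1.C[C:10]([OH:5])=[O:2]`, two methyl groups sit on C7 of the alkene, C8 bears one hydrogen and a methylene group that carries the cyano group, and C10 of the peracid bears a methyl group. As drawn, from left to right, this step is an epoxidation of an alkene by a peracid (the Prilezhaev reaction). On the left stand the alkene `C[C:7](C)=[CH:8]CC#N`, a nitrile with its carbon-carbon double bond between C7 and C8, and the peracid `C[C:10](=[O:5])[O:2][OH:1]`, whose chain runs from C10, double-bonded to O5, through O2 to O1, which holds H1. On the right stand the epoxide `C[C:7]1(C)[O:1][C@@H:8]1CC#N` and acetic acid `C[C:10](=[O:2])[OH:5]`. The epoxide is a three-membered ring of one oxygen and two carbons. O1 leaves O2 and passes to the alkene carbons: O1-O2 breaks, C7-O1 forms and C8-O1 forms. C7-C8 drops to a single bond. H1 leaves O1 and passes to O5: O1-H1 breaks and H1-O5 forms. In the acid, C10-O5 drops to a single bond and O2-C10 rises to a double bond. O2 is the carbonyl oxygen of acetic acid, and O5, bearing H1, is its hydroxyl oxygen. The epoxide is drawn with a defined configuration at C8. By reaction energy is meant the difference between the separate, relaxed molecules of the two sides; electronic energies in the gas phase are used throughout; both levels are run on one set of geometries, from B3LYP-D3(BJ)/def2-SVP. For this step the calculation gives a reaction energy of -51.5 kcal/mol at B3LYP-D3(BJ)/def2-SVP and of -48.6 kcal/mol at B3LYP-D3(BJ)/def2-TZVP: a shift of +2.9 kcal/mol. Within the class, over 503 counted steps, shifts run from +2.3 kcal/mol to +3.4 kcal/mol in eight cases of ten, with a median of +2.8 kcal/mol; this step is among those counted and lies inside that span. For a further step of this class, add 2.8 kcal/mol to its reaction energy at B3LYP-D3(BJ)/def2-SVP to estimate the one at B3LYP-D3(BJ)/def2-TZVP, allowing 0.6 kcal/mol, that span's farthest reach from its median; that margin is on the change of level alone. Worked on this step, -51.5 kcal/mol plus 2.8 kcal/mol makes -48.7 kcal/mol; the value computed at B3LYP-D3(BJ)/def2-TZVP is -48.6 kcal/mol, a gap of 0.1 kcal/mol, inside the margin.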